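`FC(F)(F)[C:5]#[CH:7].C[B:6](C)[Cl:3]>>C[B:6](C)/[C:5](C(F)(F)F)=[CH:7]\[Cl:3]`

`Cl[C:5]#[CH:7].C[B:6](C)[Cl:3]>>C[B:6](C)/[C:5](Cl)=[CH:7]\[Cl:3]`

Read from left to right, both reactions drawn here are of one class: each is a haloboration of an alkyne, boron and the halogen adding to one side over four centres.

Same in both the trifluoromethyl member and the chloro member: the boron partner, a three-coordinate borane with two methyl groups and one chlorine, Cl3, on B6, and a terminal alkyne whose triple bond joins C5 to C7, with a hydrogen on C7. The bond changes are shared too. C5-B6 forms, C7-Cl3 forms, and B6-Cl3 breaks, so the chlorine passes from boron to the terminal carbon of the alkyne. C5-C7, a triple bond in the alkyne, is drawn as a double bond in the product. The one changed group is the substituent on C5. In the trifluoromethyl member it is a trifluoromethyl group, attached through its carbon; in the chloro member it is a chlorine atom, separate from Cl3. Either way the group sits directly on a reacting atom: C5 is one end of the new C5-B6 bond. Each product is an alkenyl borane: C5 carries the dimethylboryl group and the varied group, C7 carries Cl3 and the hydrogen, and B6 and Cl3 are drawn on the same side of the double bond.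

The barriers are told in electronic energy, in the gas phase; the energies at both levels rest on the geometries optimised at B3LYP-D3(BJ)/def2-SVP; the two barriers have one kind of zero: the separated molecules; gaps of 1.0 kcal/mol or less are left uncalled. At B3LYP/def2-SVP the calculation gives 23.1 kcal/mol for the trifluoromethyl member and 25.1 kcal/mol for the chloro member; the trifluoromethyl member's is the lower by 2.0 kcal/mol. The trifluoromethyl member comes to a barrier of 15.9 kcal/mol at B3LYP-D3(BJ)/def2-SVP, the chloro member to one of 18.1 kcal/mol, a gap of 2.2 kcal/mol with the trifluoromethyl member as the lower. Between B3LYP/def2-SVP and B3LYP-D3(BJ)/def2-SVP the two barriers move by -7.2 kcal/mol (the trifluoromethyl member) and -7.0 kcal/mol (the chloro member): the gap (the chloro member's barrier less the trifluoromethyl member's) goes from +2.0 kcal/mol to +2.2 kcal/mol and so moves by 0.2 kcal/mol. Taking the counted pairs of the class together, 35 pairs of 39 reactions, the same change of level moves a barrier by 7.3 kcal/mol in the median and a pair's gap by 0.7 kcal/mol, sizes without sign; eight of ten gaps move by 1.3 kcal/mol or less; of the 27 pairs whose gap is called at B3LYP/def2-SVP, the order is kept at B3LYP-D3(BJ)/def2-SVP by 26, turned round by none and too close to call for 1; this pair is one of those counted. With a further pair of the class in view, take the gap at B3LYP/def2-SVP as the estimate of the gap at B3LYP-D3(BJ)/def2-SVP, usually to within 1.3 kcal/mol; a barrier by itself moves by 7.3 kcal/mol in the median, at least twice as far as a gap (0.7 kcal/mol); these numbers leave aside how near either level comes to the truth. This pair's gap moves by 0.2 kcal/mol, within the 1.3 kcal/mol that eight of ten keep; the order of the two holds, with the trifluoromethyl member the lower at B3LYP/def2-SVP as at B3LYP-D3(BJ)/def2-SVP.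

How often such an estimate holds was counted on some computed cases of the class; for further cases it may hold less often.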